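`C[Si:4](C)(C)[CH2:6][C:1](c1c(F)c(F)c(F)c(F)c1F)=[O:2]`

Si4-O2 forms and Si4-C6 breaks in the reaction `C[Si:4](C)(C)[CH2:6][C:1](c1c(F)c(F)c(F)c(F)c1F)=[O:2]>>C[Si:4](C)(C)[O:2][C:1](c1c(F)c(F)c(F)c(F)c1F)=[CH2:6]`. As drawn, from left to right, this step is a 1,3-shift of a silyl group from carbon to oxygen.

The reactant is a ketone that carries silicon on the carbon next to the carbonyl group. Its carbonyl carbon C1 has three partners: O2 through a double bond, the methylene carbon C6, and a pentafluorophenyl ring. In that ring, each of the five carbons beyond the one bonded to C1 bears a fluorine atom. C6 links C1 to Si4, the silicon of a trimethylsilyl group, and three methyl groups complete the four bonds at Si4. O2 has C1 as its single neighbour on this side.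

Si4 passes from C6 to O2: Si4-C6 breaks, and Si4-O2 is the new bond. In the same step, C6-C1 rises to a double bond and C1-O2 drops to a single bond. The product is a silyl enol ether. Its O2 has two neighbours and bridges C1 and the trimethylsilyl group. Its C6 is a methylene end, bonded to C1 alone among the heavy atoms. C1 is an alkene carbon that bears the oxygen and the pentafluorophenyl ring. Reactant and product are isomers, and neither structure carries a formal charge.

By reaction energy is meant the difference between the reactant and the product, each at its lowest located minimum; one set of geometries, optimised at B3LYP-D3(BJ)/def2-SVP, serves both levels; all energies are electronic energies in the gas phase. This step's reaction energy is -8.8 kcal/mol at B3LYP-D3(BJ)/def2-SVP and -10.9 kcal/mol at B3LYP-D3(BJ)/def2-TZVP; that is a shift of -2.1 kcal/mol. For this class (203 counted steps), the same change of level shifts the reaction energy by -2.5 kcal/mol in the median, by -3.3 kcal/mol to -1.8 kcal/mol in eight of ten; this step, one of those counted, lies inside that span. Given a further step of the class, the reaction energy at B3LYP-D3(BJ)/def2-TZVP is estimated as the one at B3LYP-D3(BJ)/def2-SVP less 2.5 kcal/mol, with a margin of 0.8 kcal/mol, as far as that span reaches from the median; such a margin covers the move from one level to the other and says nothing of the error left at the second. On this step: -8.8 kcal/mol less 2.5 kcal/mol gives -11.3 kcal/mol, where B3LYP-D3(BJ)/def2-TZVP gives -10.9 kcal/mol; 0.4 kcal/mol apart, inside the margin.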